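How high is the barrier for closing `[CH2:2]=[CH:3][C:4](=[OH+])[C:8](=[CH2:7])C(C)C` to the ring cation `CC(C)C1=C(O)[CH+]CC1`, and what does the transition state of this closure look like?

On seeing the structures the forecaster thought that this should be the ring-closing event of an open cation. The reactant is an open chain: C4 bears the protonated oxygen and links C3 to C8, C3 is double-bonded to C2, and C8 is double-bonded to C7 and carries the isopropyl group. C2-C7 forms as the new bond, while C2-C3, C8-C7 and the bond from C4 to oxygen drop to single bonds and C4-C8 rises to a double bond. The product's ring has five members.

The forecaster reasoned that the five-carbon chain from C2 to C7 would carry the positive charge, stabilised by the oxygen on the central carbon C4. It reasoned that the two ends should swing toward each other and join. The forecaster argued that the protonated carbonyl group should be the essential activator and should lower the barrier relative to a neutral dienone. The forecaster judged that the isopropyl group on C8 should help slightly and would not be decisive. It expected the two unsubstituted ends to approach each other freely. The forecaster concluded that the ring cation should be the more stabilised of the two cations, so the step should release energy. An early transition state should then follow, with the forming bond still long and the chain only partly bent into a ring. The forecaster expected a moderate barrier for a cation closure of this type, given the oxygen activation.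

Now the answer from the calculation. The path has a single stage, and its transition state has a single imaginary frequency of 431i cm-1. The optimised structure has C2-C7 measuring 2.18 Å at the transition state, and the forecast of 2.18 Å for C2-C7 came out exactly right, which counts as a hit. The path ends with C2-C7 measuring 1.53 Å at the product end of the path.

By bond order is meant the Wiberg bond order in the IAO basis, by charge the IAO charge, at B3LYP-D3(BJ)/def2-SVP. The new bond stands at a C2-C7 bond order of 0.40 at the transition state, and C2-C7 has covered 37% of the way to its product bond order. The neighbouring bonds of the chain appear with a C2-C3 bond order of 1.45, a C8-C7 bond order of 1.45 and a C3-C4 bond order of 1.36. The two ends of the chain begin with C2 with a charge of -0.14 e at the reactant end of the path and C7 with a charge of -0.17 e. At the saddle point the same two atoms carry C2 with a charge of -0.16 e at the transition state and C7 with a charge of -0.19 e. As for the position of the transition state on the path, the blind forecast that the transition state would be early holds: this is an early transition state.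

The energies remain. What follows is electronic energy at ωB97M-V/def2-TZVP on geometries from B3LYP-D3(BJ)/def2-SVP in the gas phase wherever nothing else is named, with each barrier counted from the minimum at the reactant end of the path. The closure of the ring comes with a -16.4 kcal/mol reaction energy in electronic energy between the minima at the two ends of the path at ωB97M-V/def2-TZVP//B3LYP-D3(BJ)/def2-SVP in the gas phase. The climb to the transition state comes out as a 14.5 kcal/mol barrier in electronic energy above the minimum at the reactant end of the path at ωB97M-V/def2-TZVP//B3LYP-D3(BJ)/def2-SVP in the gas phase. The blind forecast of 13.0 kcal/mol for the barrier in electronic energy above the minimum at the reactant end of the path at ωB97M-V/def2-TZVP//B3LYP-D3(BJ)/def2-SVP in the gas phase came out 1.5 kcal/mol too low, which counts as a hit.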